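Let us start with what is drawn. The reactant is `C=[C:6]([CH:1]=[CH2:5])[CH2:9][OH:2]`. C6 is the inner carbon of a diene: it carries a methylene end through a double bond, the vinyl group C1=C5, and the hydroxymethyl group made of C9, O2 and H2. C5 is the terminal carbon of that vinyl group. O2 bears H2 and is bonded to C9, and C9 is bonded to C6. The products are `[O:2]=[CH2:9]` and `C=[C:6]=[CH:1][CH3:5]`, formaldehyde and a methyl-substituted allene.

Now we compare the two sides, bond by bond. C5-H2 forms. O2-H2 breaks, and C9-C6 breaks as well. C9-O2 rises to a double bond, which gives the carbonyl group. C6-C1 rises to a double bond, and C1-C5 drops to a single bond, which makes the allene with its new methyl end at C5. If we go round the atoms H2, O2, C9, C6, C1 and C5, we are back at H2: the reacting atoms form a ring of six at the transition state.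

What is open? How high does the path go? Where along it does the transition state lie? Does H2 arrive at C5 while C9 leaves C6, or does one of these two events come after the other? And where do the atoms stand near the product end?

Two conventions go on the board before we walk the path. For the bonds, charges are IAO charges and bond orders are Wiberg bond orders in the IAO basis. For the heights, energies are given in electronic energy at B3LYP-D3(BJ)/def2-SVP in the gas phase, unless something else is named, and a barrier is counted from the minimum at the reactant end of the path.

We begin on the reactant side of the path and look at three things: the distance from H2 to C5, the hold of O2 on H2, and the link from C9 to C6. In the calculation, at 25% of the stretch of the path in which the bonds change the electronic energy at B3LYP-D3(BJ)/def2-SVP in the gas phase is 23.8 kcal/mol above the minimum at the reactant end of the path, with C5-H2 at 1.72 Å (bond order 0.10), O2-H2 at 0.99 Å (0.76), C9-C6 at 1.76 Å (0.86).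

Next we look for the top. On the position of the saddle point, the transition state comes at 53% of the stretch of the path in which the bonds change. The height there comes out as a 49.6 kcal/mol barrier in electronic energy above the minimum at the reactant end of the path at B3LYP-D3(BJ)/def2-SVP in the gas phase. A single-point energy on the same geometry yields a 55.3 kcal/mol barrier in electronic energy above the minimum at the reactant end of the path at ωB97M-V/def2-TZVP//B3LYP-D3(BJ)/def2-SVP in the gas phase.

Then the question of sequence for the new bond to hydrogen and the carbon-carbon bond that is given up. Here the computed bond orders speak: along the path C5-H2 and C9-C6 change together.

What remains is the far end, where formaldehyde and the allene are the two fragments to look at. We check the same three contacts once again, and the energy that goes with them: at 98% of the stretch of the path in which the bonds change the electronic energy at B3LYP-D3(BJ)/def2-SVP in the gas phase is 33.1 kcal/mol above the minimum at the reactant end of the path, with C5-H2 at 1.11 Å (bond order 0.89), O2-H2 at 1.91 Å (0.04), C9-C6 at 2.46 Å (0.08).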